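The question: trace the step below along its path from the reactant end to the product end, and state where its transition state lies and how high its barrier is.

At the reactant end stand an azide and an alkene, and the step as drawn is `C=C[N:1]=[N+:9]=[N-:2].CC/[CH:4]=[CH:3]/C>>C=C[N:1]1[N:9]=[N:2][C@@H:4](CC)[C@@H:3]1C`. The step drawn here, read from left to right, is a 1,3-dipolar cycloaddition of an azide to an alkene.

The azide is a chain of three nitrogens, N1, N9 and N2. N1 carries the vinyl group, N9 bears the formal positive charge and N2 the formal negative charge. At this end, each of the two links in the chain is drawn as a double bond. The alkene joins C3 and C4 by a double bond; C3 carries the methyl group and C4 the ethyl group.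

Two bonds form, N1-C3 and N2-C4, and they close a five-membered ring of N1, N9, N2, C4 and C3. C3-C4 drops to a single bond, and N1-N9 drops to a single bond as well. N9-N2 is drawn double on both sides of the arrow. In the ring, N1 keeps the vinyl group, C3 the methyl group and C4 the ethyl group, and N9 and N2 lose their formal charges.

For the numbers along the path, unless the sentence names something else, read every energy as electronic energy at B3LYP-D3(BJ)/def2-SVP in the gas phase and every barrier as measured from the complex of the two partners. For the bonds, the bond orders are of Wiberg's kind, in the IAO basis.

How far apart are N1 and C3, and N2 and C4, within the stretch of the path in which the bonds change? 25% into the stretch of the path in which the bonds change, the electronic energy at B3LYP-D3(BJ)/def2-SVP in the gas phase stands at 16.1 kcal/mol above the complex of the two partners; N1-C3 is 2.37 Å long (bond order 0.14), N2-C4 is 2.34 Å long (0.17).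

Where does the transition state lie? The transition state lies at 43% of the stretch of the path in which the bonds change.

How far have the bond changes come there? Judged by how far the bond changes have come at the transition state, 33% on average (under 40% early, over 60% late), the transition state is early; the per cent of the stretch says where it lies on the way, which is another measure.

How high is the barrier at that point? The calculation gives a barrier that comes to 18.4 kcal/mol in electronic energy above the complex of the two partners at B3LYP-D3(BJ)/def2-SVP in the gas phase. Beside it stands a barrier that comes to 24.2 kcal/mol in electronic energy above the complex of the two partners at ωB97M-V/def2-TZVP//B3LYP-D3(BJ)/def2-SVP in the gas phase. The path has a single stage.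

What do N1-C3 and N2-C4 look like at the close of that stretch? 100% into the stretch of the path in which the bonds change, the electronic energy at B3LYP-D3(BJ)/def2-SVP in the gas phase stands at 14.8 kcal/mol below the complex of the two partners; N1-C3 is 1.60 Å long (bond order 0.89), N2-C4 is 1.54 Å long (0.95). The point at 100% of that stretch is not the path's end: its energy stands 9.6 kcal/mol above the minimum at the product end of the path. The step has a -24.4 kcal/mol reaction energy in electronic energy between the minima at the two ends of the path at B3LYP-D3(BJ)/def2-SVP in the gas phase.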